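`COC/[CH:5]=[CH:7]/[CH:6]=[CH:8]\[CH:9]=[C:2]=O`

Let us start with what sits on the two ends of the chain. C5 is doubly bonded to C7 and carries one hydrogen and a methoxymethyl group. At the other end stands C2, the central carbon of the ketene, doubly bonded to oxygen and to C9 and carrying no hydrogen. Between these two ends the chain runs through C7, C6, C8 and C9, and each of those carbons holds one hydrogen. The methoxymethyl group stays as it is on both sides of the arrow, and C2 keeps its double-bonded oxygen. Here is the step on the board: `COC/[CH:5]=[CH:7]/[CH:6]=[CH:8]\[CH:9]=[C:2]=O>>COC[C@H:5]1[CH:7]=[CH:6][CH:8]=[CH:9][C:2]1=O`. The step drawn here, read from left to right, is a six-electron ring closure of a dienylketene to a cyclohexa-2,4-dienone.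

Reading the two sides against each other, we can list the changes. C2-C5 forms. C9-C8 and C6-C7 each rise to a double bond. C2-C9, C8-C6 and C7-C5 each drop to a single bond. The drawn product holds a six-membered ring of carbons with a ketone in it. C5 now carries the methoxymethyl group beside the carbonyl carbon, and the structure on the right marks it as a stereocentre.

So much for the drawing. What stays open is how the energy runs along the path and where the saddle point sits on it. For the numbers on this board, energies are given in electronic energy at B3LYP-D3(BJ)/def2-SVP in the gas phase, unless something else is named, and a barrier is counted from the minimum at the reactant end of the path, and by bond order is meant the Wiberg bond order in the IAO basis.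

The atoms to watch are C2 and C5. In the calculation, 4% into the stretch of the path in which the bonds change, the electronic energy at B3LYP-D3(BJ)/def2-SVP in the gas phase stands at 2.6 kcal/mol above the minimum at the reactant end of the path; C2-C5 is 2.54 Å long (bond order 0.08).

Where does the transition state lie? The transition state lies at 36% of the stretch of the path in which the bonds change. Judged by how far the bond changes have come, the transition state is early.

How many stages does the path run in? The path runs in one stage.

How high is the saddle point? The climb comes out in the calculation as a 5.1 kcal/mol barrier in electronic energy above the minimum at the reactant end of the path at B3LYP-D3(BJ)/def2-SVP in the gas phase, and as an 8.9 kcal/mol barrier in electronic energy above the minimum at the reactant end of the path at ωB97M-V/def2-TZVP//B3LYP-D3(BJ)/def2-SVP in the gas phase.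

And the new bond C2-C5: where on the stretch does it pass the middle of its change? C2-C5 is half changed at 54% of the stretch of the path in which the bonds change.

Now C2 and C5 once again. On the computed path, 98% into the stretch of the path in which the bonds change, the electronic energy at B3LYP-D3(BJ)/def2-SVP in the gas phase stands at 21.1 kcal/mol below the minimum at the reactant end of the path; C2-C5 is 1.64 Å long (bond order 0.90). The point at 98% of that stretch is not the path's end: its energy stands 7.3 kcal/mol above the minimum at the product end of the path. For the step as a whole, the calculation gives a -28.4 kcal/mol reaction energy in electronic energy between the minima at the two ends of the path at B3LYP-D3(BJ)/def2-SVP in the gas phase.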